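`CC(C)(C)/[CH:5]=[CH:7]/[N+](=O)[O-].C[C:3](=[O:6])[O:2][OH:9]`

If I swap the methyl group on C3 of the peroxy acid for a trifluoromethyl group, what does that do to the oxygen transfer onto the alkene?

Let us begin with the drawing of the methyl member: `CC(C)(C)/[CH:5]=[CH:7]/[N+](=O)[O-].C[C:3](=[O:6])[O:2][OH:9]>>CC(C)(C)[C@@H:5]1[C@@H:7]([N+](=O)[O-])[O:9]1.C[C:3]([OH:6])=[O:2]`. On the alkene, C5 carries the tert-butyl group and C7 carries the nitro group, and a double bond joins the two. In the peroxy acid, C3 carries the methyl group, a double bond to O6 and a single bond to O2. O2 is bonded to O9, and O9 carries H9. The trifluoromethyl member is drawn the same way, with that one group on C3 replaced.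

Now read what has to happen. O9 moves onto the alkene: C5-O9 forms and C7-O9 forms, closing a three-membered ring. O9-O2 breaks, O9-H9 breaks, and H9-O6 forms. The group we changed sits on C3. C3 is bonded directly to O2, where O9-O2 breaks, and to O6, where H9-O6 forms. From C3, the road to C5 and C7 runs through O2 and O9.

That leaves three questions open. How high is the barrier in each member? How close has H9 come to O6 at the transition state? And how do the two new carbon-oxygen bonds compare?

For the energies, energies are given in electronic energy at ωB97M-V/def2-TZVP//B3LYP-D3(BJ)/def2-SVP in the gas phase and a barrier is counted from the separated molecules, unless something else is named. In the calculation, going from the trifluoromethyl member to the methyl member raises the barrier in electronic energy above the separated molecules at ωB97M-V/def2-TZVP//B3LYP-D3(BJ)/def2-SVP in the gas phase by 5.8 kcal/mol, from 23.1 kcal/mol to 28.9 kcal/mol.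

Now the two transition states, one bond at a time. Before we talk about how far a bond has come, bond orders are Wiberg bond orders in the IAO basis, at B3LYP-D3(BJ)/def2-SVP. Start at O6, the atom beside C3 that takes up H9. H9-O6 at the transition state of the trifluoromethyl member, 1.68 Å, is longer than that bond at the transition state of the methyl member, 1.57 Å.

Then on to O2, the other atom beside C3. The two members are about the same in the O9-H9 distance, the O9-O2 distance and the mean share of their change in bond order that the several forming and breaking bonds have made, all at the transition state. Within each member, at the transition state of the trifluoromethyl member, O9-O2 is further along than H9-O6, and at the transition state of the methyl member, H9-O6 is less advanced than O9-O2.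

Now the alkene end. Which carbon is O9 nearer to? At C5, C5-O9 at the transition state of the methyl member, 1.86 Å, is shorter than that bond at the transition state of the trifluoromethyl member, 2.00 Å. At C7, C7-O9 at the transition state of the methyl member, 2.15 Å, is longer than that bond at the transition state of the trifluoromethyl member, 2.06 Å. Inside the methyl member, at the transition state of the methyl member, C5-O9 is further along than C7-O9. Inside the trifluoromethyl member, C7-O9 at the transition state of the trifluoromethyl member, 2.06 Å, is longer than C5-O9, 2.00 Å.

How evenly do the bonds change? The synchronicity at the transition state of the methyl member, 0.76, is larger than that at the transition state of the trifluoromethyl member, 0.70. As for the place of these saddle points on the path, the transition state is early in both members.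

For the two ends of the step, the reaction energy in electronic energy between the separate, relaxed molecules of the two sides at ωB97M-V/def2-TZVP//B3LYP-D3(BJ)/def2-SVP in the gas phase for the trifluoromethyl member, -53.5 kcal/mol, is lower than that for the methyl member, -50.1 kcal/mol. For comparison, the barrier in electronic energy above the separated molecules at B3LYP-D3(BJ)/def2-SVP in the gas phase for the trifluoromethyl member, 10.9 kcal/mol, is lower than that for the methyl member, 15.3 kcal/mol.

Does the barrier go along with the H9-O6 distance at the transition state in this pair?

In this pair the lower barrier in electronic energy above the separated molecules at ωB97M-V/def2-TZVP//B3LYP-D3(BJ)/def2-SVP in the gas phase goes with the longer H9-O6 distance at the transition state.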